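`[BH3-:5][NH3+:8].Cc1ccc([C:4](C(F)(F)F)=[O:7])cc1`

Start with the groups. C4 is the carbonyl carbon of the ketone `Cc1ccc([C:4](=[O:7])C(F)(F)F)cc1`: O7 is doubly bonded to it, a trifluoromethyl group sits on one side and a para-tolyl ring on the other. That ring is a benzene ring of six carbons, with a methyl group para to the carbon that carries the carbonyl. The other partner is `[BH3-:5][NH3+:8]`: B5 and N8 are joined by a single bond, and each carries three hydrogens. As drawn, B5 has a formal negative charge and N8 a formal positive charge. Two of those six hydrogens are named here after the atoms they start on, H5 on B5 and H8 on N8.

The whole reaction, labelled: `[BH3-:5][NH3+:8].Cc1ccc([C:4](C(F)(F)F)=[O:7])cc1>>[BH2:5][NH2:8].Cc1ccc([C@@H:4](C(F)(F)F)[OH:7])cc1`.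

Now read across the arrow. H8 starts on N8 and ends on O7. H5 starts on B5 and ends on C4. So H8-N8 breaks, B5-H5 breaks, H8-O7 forms and H5-C4 forms, all in the same step: two bonds form and two break. Note the pairing for later: the hydrogen on boron goes to carbon, the hydrogen on nitrogen goes to oxygen. B5 and N8 are neighbours, and so are C4 and O7.

On the ketone side, C4-O7 drops to a single bond and the ketone becomes the alcohol `Cc1ccc([C@H:4]([OH:7])C(F)(F)F)cc1`. C4 starts with three neighbours and ends with four, all different: the trifluoromethyl group, the ring, O7 and the former H5. The product is drawn as a single enantiomer. The trifluoromethyl group and the ring come through with their own bonds as drawn. On the other side, what is left is `[BH2:5][NH2:8]`, with two hydrogens on each of B5 and N8 and neither atom bearing a formal charge.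

So the question for these notes is how high the barrier to this double hydrogen transfer is.

Each number in a solvent rests on single points at the gas-phase geometries, in electronic energy at B3LYP-D3(BJ)/def2-SVP, and is set against the gas phase; the barrier is counted from the complex of the two partners; up to 0.5 kcal/mol counts as about the same.

For this transfer the calculation finds a barrier of 8.7 kcal/mol in the gas phase.

In the conductor-like model acetonitrile raises the barrier by 2.9 kcal/mol and toluene raises it by 1.6 kcal/mol.

In SMD acetonitrile raises the barrier by 4.4 kcal/mol and toluene raises it by 2.1 kcal/mol.

The two continuum models part most for acetonitrile: SMD gives a barrier 1.5 kcal/mol higher than the conductor-like model.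

By charge is meant the IAO charge.

The named atoms as drawn are H8, H5, C4, O7, B5 and N8: at them H8-O7 and H5-C4 form, H8-N8 and B5-H5 break, and C4-O7 drops to a single bond.

The named atoms bear 0.13 e less charge, whatever its sign, at the transition state than at the reactant end of the path.

In every 100 steps computed alike whose named atoms bear over 0.10 e less charge, signs aside, at the transition state, acetonitrile in the conductor-like model lowers the barrier in 31, raises it in 34 and leaves it about the same in 35: this step belongs to the 34 with the higher barrier; in SMD acetonitrile raises this step's barrier.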